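A: In `Clc1ccccc1[C:3]1=[CH:8][CH2:6]O[CH2:1]1>>Clc1ccccc1-[c:3]1[cH:8][cH:6]o[cH:1]1.[H][H]`, C3 carries the chlorophenyl group, with the chlorine on the phenyl carbon next to the point of attachment, and C1 and C6 each sit next to the ring oxygen.

B: Which carbons give up hydrogen?

A: C1 and C6, the two methylene carbons of the ring. H1 stands on C1, H6 stands on C6, and each of these carbons keeps its second hydrogen.

B: And the rest of the ring?

A: The ring as drawn has five members: C3, C8, C6, the oxygen and C1. Its one double bond is C8-C3, with a single hydrogen on C8 and the chlorophenyl group on C3.

B: So the aryl group stands on the double bond. C1 and C6 are joined through the oxygen on one side and through C3 and C8 on the other.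

A: Yes, and the two departing hydrogens stand on carbons one atom apart, with the oxygen between them.

B: What has to happen at those hydrogens?

A: H6-C6 breaks, C1-H1 breaks, and H6-H1 forms. The two hydrogens leave as `[H][H]`.

B: What becomes of the ring carbons left short of a hydrogen?

A: C6-C8 rises to a double bond, C3-C1 rises to a double bond, and C8-C3 drops to a single bond. The ring of `Clc1ccccc1-[c:3]1[cH:8][cH:6]o[cH:1]1` is a furan with two double bonds, and the chlorophenyl group still stands on C3.

B: And the oxygen?

A: It keeps its bonds to C1 and C6 in the drawn product, and the chlorophenyl group keeps its chlorine.

B: Then one saddle point links the ring with one double bond to the furan and the hydrogen molecule.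

A: No structure was relaxed in a solvent: each number there rests on single points at the gas-phase geometries and is set against the gas phase; energies are electronic, at B3LYP-D3(BJ)/def2-SVP, the barrier counted from the minimum at the reactant end of the path; 0.5 kcal/mol or less counts as about the same. The calculation gives a barrier of 49.9 kcal/mol in the gas phase.

B: The conductor-like model raises the barrier by 0.3 kcal/mol in acetonitrile and raises it by 0.2 kcal/mol in toluene: both count as about the same as in the gas phase.

A: SMD raises the barrier by 0.1 kcal/mol in acetonitrile and raises it by 0.3 kcal/mol in toluene: both count as about the same as in the gas phase.

B: The conductor-like model and SMD lie within 0.5 kcal/mol of each other in the barrier, for each solvent.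

A: The charges are IAO charges.

B: The named atoms are the ring carbons C1, C3, C6 and C8 and the hydrogens H1 and H6: H6-C6 and C1-H1 break, H6-H1 forms, C6-C8 and C3-C1 rise to double bonds, and C8-C3 drops to a single bond.

A: Signs aside, the named atoms bear 0.26 e less charge at the transition state than at the reactant end of the path. Take 100 steps computed alike whose named atoms bear over 0.10 e less charge, signs aside, at the transition state: acetonitrile in the conductor-like model lowers the barrier in 31 of them, leaves it about the same in 36 and raises it in 33; this step is among the 36 with about the same barrier; in SMD acetonitrile leaves this step's barrier about the same.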